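`O=[c:8]1[o:4][c:9](-c2cccc(C3CCCC3)c2)[n:6][s:3]1`

Bonds to be made and broken: which are they here? Start with C9-O4 and S3-C8, and read them off the reaction as drawn: `O=[c:8]1[o:4][c:9](-c2cccc(C3CCCC3)c2)[n:6][s:3]1>>O=[C:8]=[O:4].c1cc(C2CCCC2)cc([C:9]#[N+:6][S-:3])c1`.

As drawn, from left to right, this step is a loss of carbon dioxide from a 1,3,4-oxathiazol-2-one to a nitrile sulfide.

What do you have on the left? One molecule, built on a five-membered ring of two carbons, one oxygen, one nitrogen and one sulfur. Read round it from the carbonyl carbon: C8 is bonded to O4 and to S3, O4 to C9, C9 to N6, and N6 to S3. C8 also carries an oxygen outside the ring, the carbonyl oxygen. And C9? It carries a phenyl ring, and that phenyl ring bears a cyclopentyl group meta to C9.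

What do you have on the right? Two molecules. One is carbon dioxide, with C8 between O4 and the carbonyl oxygen of the left side. The other is the nitrile sulfide, a chain of C9, N6 and S3 with the aryl group on C9. You will see formal charges on this one: plus on N6, minus on S3.

Now take the bonds in turn. C9-O4 breaks. S3-C8 breaks. Is any bond new, between two atoms that stood unbonded on the left? None is: every bonded pair on the right is already bonded on the left. What happens at the pairs that stay bonded? C8-O4 rises to a double bond. C9-N6 becomes the triple bond of the nitrile sulfide.

Both levels are run on one set of geometries, from B3LYP-D3(BJ)/def2-SVP; electronic energies in the gas phase are used throughout; each reaction energy is taken between the separate, relaxed molecules of the two sides.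

This step's reaction energy is 9.3 kcal/mol at B3LYP/def2-SVP and 14.5 kcal/mol at B3LYP-D3(BJ)/def2-SVP: a shift of +5.2 kcal/mol.

Over 261 counted steps of this class, the shift has a median of +4.8 kcal/mol, eight of ten from +4.5 kcal/mol to +5.3 kcal/mol; this step, one of those counted, lies inside that span.

For a further step of this class, the estimate of the reaction energy at B3LYP-D3(BJ)/def2-SVP is the value at B3LYP/def2-SVP plus 4.8 kcal/mol; 0.5 kcal/mol is the margin, that span's farthest reach from its median; that margin is on the change of level alone.

Applied to this step, the rule turns 9.3 kcal/mol into 14.1 kcal/mol (plus 4.8 kcal/mol); at B3LYP-D3(BJ)/def2-SVP the calculation gives 14.5 kcal/mol; the difference, 0.4 kcal/mol, is inside the margin.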